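The reactant side holds two molecules: an alkene with a methyl and a cyano group on one carbon and two amino groups on the other, and dinitrogen with its triple bond. The whole step is `C[C:8](C#N)=[C:3](N)N.[N:4]#[N:9]>>C[C:8]1(C#N)[N:9]=[N:4][C:3]1(N)N`. A four-membered ring closes: C3-N4 forms and C8-N9 forms.

In the calculation, the reactant end of the path is one complex in which the two partners lie side by side.

Bond by bond, the Wiberg order (IAO basis, at B3LYP-D3(BJ)/def2-SVP) at the reactant end of the path, then at the transition state, then at the product end: C3-N4 0.00, 0.44, 0.90; C8-N9 0.00, 0.59, 0.94; C3-C8 1.48, 0.93, 0.87; N4-N9 2.99, 2.25, 1.93.

The synchronicity at the transition state is 0.88: it is counted only over the bonds that form or break (C3-N4 and C8-N9), not over those that only change their order, and 1 would mean that all of them have gone through the same share of their change in bond order.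

C3-N4 is the new bond at the carbon that bears the two amino groups. In the mode that belongs to the single imaginary frequency of 711i cm-1 at the transition state, C3-N4 has the largest share of the stretching of the two forming bonds: 67%.

Again reactant end, transition state, product end of the path: the labelled atoms' IAO charges, at B3LYP-D3(BJ)/def2-SVP, in e: C3 0.26, 0.34, 0.31; C8 -0.19, -0.09, 0.05; N9 0.01, -0.07, -0.10; N4 -0.02, -0.23, -0.15.

N4 is the dinitrogen atom that ends up next to the diamino carbon, with N9 as its other ring neighbour. By the computed charges, on the way to the transition state N4 has become more negative by 0.21 e: the largest such shift among the labelled atoms.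

Summed without regard to sign, the charge on the labelled atoms is larger at the transition state than at either end of the path.

Two of the changing bonds end at N4: the one to the amino-bearing carbon and the one inside the old dinitrogen unit. Reactant end of the path, transition state, product end: in that order, the sum of the Wiberg orders of the changing bonds that end at one atom: N4 (C3-N4 and N4-N9): 2.99, 2.69, 2.83, the transition state's the lowest of the three.

For closing the ring of C3, N4, N9 and C8, the calculation finds a 91.9 kcal/mol barrier in electronic energy above the separated molecules at ωB97M-V/def2-TZVP//B3LYP-D3(BJ)/def2-SVP in the gas phase.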